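`C[n:2]1[n:1][n:4][c:9](-c2ccc(-c3cccc([N+](=O)[O-])c3)o2)[n:6]1`

Reading the drawing for my own later use, groups on the ring: a methyl group sits on N2 and a furan ring sits on C9, as drawn in `C[n:2]1[n:1][n:4][c:9](-c2ccc(-c3cccc([N+](=O)[O-])c3)o2)[n:6]1>>C[N-:2][N+:6]#[C:9]c1ccc(-c2cccc([N+](=O)[O-])c2)o1.[N:1]#[N:4]`. As drawn, from left to right, this step is a loss of dinitrogen from a 2,5-disubstituted tetrazole to a nitrile imine.

The reactant has a five-membered ring of four nitrogens and one carbon. Going round it: N2, N1, N4, C9, N6, and back to N2. N2 is bonded to N1, N6 and the methyl carbon. C9 is bonded to N4, N6 and the furan. N1, N4 and N6 carry no substituent at all, so the methyl group and the furan are the only groups on the ring, and N2 and C9 are not neighbours: N6 stands between them on one side, the N1-N4 pair on the other.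

Past C9, the furan is attached through the ring carbon next to its oxygen. The carbon on the other side of that oxygen carries a phenyl ring, and that phenyl ring has a nitro group meta to the furan link. None of the labelled atoms lies in the furan or the phenyl ring.

Now the changes. Two ring bonds break, C9-N4 and N2-N1, and these are the two bonds flanking the N1-N4 pair. N1 and N4 make up `N#N`, with a triple bond between them. The ring is gone from the other product, `C[N-:2][N+:6]#[C:9]c1ccc(-c2cccc([N+](=O)[O-])c2)o1`, an open chain running from the methyl group through N2, N6 and C9 to the furan. New in it is the triple bond C9-N6, a positive formal charge on N6 and a negative formal charge on N2.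

Both barriers count from the reactant at its lowest located minimum, at B3LYP-D3(BJ)/def2-SVP in the gas phase, with geometries and harmonic frequencies of that level; in this class one molecule passes through the saddle point. The energy that vibrations keep at absolute zero, the zero-point energy, differs between starting point and saddle point: that difference is added. The barrier goes from 43.9 kcal/mol in electronic energy to 40.1 kcal/mol with zero-point energy: by -3.8 kcal/mol. 197 reactions counted for the class: a median correction of -3.7 kcal/mol, four in five between -3.9 kcal/mol and -3.6 kcal/mol. For a further reaction of the class: its electronic barrier less 3.7 kcal/mol, margin 0.2 kcal/mol: enough in at least four of five counted reactions. Here: 40.2 kcal/mol with the median correction, 40.1 kcal/mol by the calculation: 0.1 kcal/mol apart, inside the margin.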